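`C=C[C:7]([CH:5]=[CH2:4])=[O:3].C1C[CH:9]=[CH:8]O1`

Two new bonds have to be made here: C4-C9 forms and O3-C8 forms. Nothing is broken outright. The enone `C=C[C:7]([CH:5]=[CH2:4])=[O:3]` offers the chain O3, C7, C5, C4, and the cyclic enol ether `C1C[CH:9]=[CH:8]O1` offers C9 and C8. In the drawn product `C=C[C:7]1=[CH:5][CH2:4][C@H:9]2CCO[C@H:8]2[O:3]1`, C4-C5 drops to a single bond, C7-O3 drops to a single bond and C9-C8 drops to a single bond, while C5-C7 rises to a double bond. The other vinyl group on C7 is carried through as a spectator.

At the saddle point the reacting atoms form a ring of six atoms, and the approach is endo. The geometries of this saddle point and of the minima on both sides were optimised at B3LYP-D3(BJ)/def2-SVP in the gas phase. Every other level below is evaluated on those same geometries.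

What does a synthetic chemist want from this? How high is the barrier, what does the ring closure give back, and how does the answer depend on the level named beside it? A convention is needed before any energy: unless something else is named, an energy here is an electronic energy at B3LYP-D3(BJ)/def2-SVP in the gas phase, and a barrier is counted from the separated molecules.

For the geometry's own level the calculation gives a 9.5 kcal/mol barrier in electronic energy above the separated molecules at B3LYP-D3(BJ)/def2-SVP in the gas phase. The product side comes out with a -37.5 kcal/mol reaction energy in electronic energy between the separate, relaxed molecules of the two sides at B3LYP-D3(BJ)/def2-SVP in the gas phase.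

Now the same functional name with the other basis set. On those geometries this gives a 9.5 kcal/mol barrier in electronic energy above the separated molecules at B3LYP-D3(BJ)/6-31G(d)//B3LYP-D3(BJ)/def2-SVP in the gas phase. As for the shift, set against B3LYP-D3(BJ)/def2-SVP, B3LYP-D3(BJ)/6-31G(d)//B3LYP-D3(BJ)/def2-SVP moves the barrier, counted from the separated molecules, by 0.0 kcal/mol, which counts as about the same, both in electronic energy in the gas phase.

Next come the two levels that carry the same range-separated name. On the optimised structures one finds a 13.3 kcal/mol barrier in electronic energy above the separated molecules at ωB97X-D/def2-SVP//B3LYP-D3(BJ)/def2-SVP in the gas phase. Set against B3LYP-D3(BJ)/def2-SVP, ωB97X-D/def2-SVP//B3LYP-D3(BJ)/def2-SVP raises the barrier, counted from the separated molecules, by 3.9 kcal/mol, both in electronic energy in the gas phase. With the second basis set the result is a 15.6 kcal/mol barrier in electronic energy above the separated molecules at ωB97X-D/6-311+G(d,p)//B3LYP-D3(BJ)/def2-SVP in the gas phase. Set against B3LYP-D3(BJ)/def2-SVP, ωB97X-D/6-311+G(d,p)//B3LYP-D3(BJ)/def2-SVP raises the barrier, counted from the separated molecules, by 6.1 kcal/mol, both in electronic energy in the gas phase.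

Then the Minnesota level, where the computed value is a 14.6 kcal/mol barrier in electronic energy above the separated molecules at M06-2X/6-311+G(d,p)//B3LYP-D3(BJ)/def2-SVP in the gas phase. Set against B3LYP-D3(BJ)/def2-SVP, M06-2X/6-311+G(d,p)//B3LYP-D3(BJ)/def2-SVP raises the barrier, counted from the separated molecules, by 5.1 kcal/mol, both in electronic energy in the gas phase. Its reaction energy appears as a -37.9 kcal/mol reaction energy in electronic energy between the separate, relaxed molecules of the two sides at M06-2X/6-311+G(d,p)//B3LYP-D3(BJ)/def2-SVP in the gas phase.

One level remains, and it yields a 16.5 kcal/mol barrier in electronic energy above the separated molecules at ωB97M-V/def2-TZVP//B3LYP-D3(BJ)/def2-SVP in the gas phase. For the ring closure as a whole it returns a -36.6 kcal/mol reaction energy in electronic energy between the separate, relaxed molecules of the two sides at ωB97M-V/def2-TZVP//B3LYP-D3(BJ)/def2-SVP in the gas phase. Set against B3LYP-D3(BJ)/def2-SVP, ωB97M-V/def2-TZVP//B3LYP-D3(BJ)/def2-SVP raises the barrier, counted from the separated molecules, by 7.1 kcal/mol, both in electronic energy in the gas phase.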